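How high is the barrier of this step, and how far does the number differ from one level of theory to another?

Start with the ring of six reacting atoms at the saddle point of the reaction `CC(=O)N[c:9]1o[cH:1][cH:7][cH:4]1.C/[CH:3]=[CH:2]\C=O>>CC(=O)N[C@:9]12O[C@H:1]([CH:7]=[CH:4]1)[C@@H:2](C=O)[C@H:3]2C`: C9, C4, C7, C1, C2 and C3. Now look at where those atoms come from. The five-membered ring of the left-hand molecule holds C9, C4, C7, C1 and an oxygen. That oxygen is bonded to C9 and C1, and C9 carries the nitrogen of an acetamide group. The second molecule has the double bond C3-C2, with a methyl group on C3 and a formyl group on C2.

Read across the arrow next. C9-C3 forms, and C1-C2 forms as a second new bond. C9-C4 drops to a single bond, C7-C1 drops to a single bond, and C4-C7 rises to a double bond. C3-C2 drops to a single bond as well. The oxygen stays on C9 and C1 and now bridges them. The step drawn here, read from left to right, is a Diels-Alder reaction. The transition state in question is exo, with the formyl group s-cis to the double bond C3-C2.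

The saddle point and the minima on both sides were optimised at B3LYP-D3(BJ)/def2-SVP. Every other level you meet below is a single point on those optimised structures. That leaves three questions for us. How high does the saddle point stand above the two separated molecules? Where does the product lie relative to them? And how far do these two numbers differ between levels?

The setting, unless another is named: electronic energy, B3LYP-D3(BJ)/def2-SVP, the gas phase, with a barrier measured from the separated molecules. At the level of the optimisation, the calculation finds a 17.4 kcal/mol barrier above the separated molecules, in electronic energy at B3LYP-D3(BJ)/def2-SVP in the gas phase. Beside that barrier stands a reaction energy that comes to -6.4 kcal/mol between the separate, relaxed molecules of the two sides, in electronic energy at B3LYP-D3(BJ)/def2-SVP in the gas phase.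

Take the basis set next, keeping the same functional. The single point with the triple-zeta basis yields a 20.8 kcal/mol barrier above the separated molecules, in electronic energy at B3LYP-D3(BJ)/def2-TZVP//B3LYP-D3(BJ)/def2-SVP in the gas phase. Put against the starting level, with B3LYP-D3(BJ)/def2-SVP as the reference, B3LYP-D3(BJ)/def2-TZVP//B3LYP-D3(BJ)/def2-SVP gives a barrier, counted from the separated molecules, that is 3.4 kcal/mol higher, in electronic energy in the gas phase. For the two sides of the step, we now have a reaction energy that comes to -2.7 kcal/mol between the separate, relaxed molecules of the two sides, in electronic energy at B3LYP-D3(BJ)/def2-TZVP//B3LYP-D3(BJ)/def2-SVP in the gas phase.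

Then comes another functional, on the original basis set. Here the saddle point lies at a 13.6 kcal/mol barrier above the separated molecules, in electronic energy at PBE0-D3(BJ)/def2-SVP//B3LYP-D3(BJ)/def2-SVP in the gas phase. Once again against the starting level, with B3LYP-D3(BJ)/def2-SVP as the reference, PBE0-D3(BJ)/def2-SVP//B3LYP-D3(BJ)/def2-SVP gives a barrier, counted from the separated molecules, that is 3.8 kcal/mol lower, in electronic energy in the gas phase. The product side now comes out with a reaction energy that comes to -15.2 kcal/mol between the separate, relaxed molecules of the two sides, in electronic energy at PBE0-D3(BJ)/def2-SVP//B3LYP-D3(BJ)/def2-SVP in the gas phase.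

One more functional remains, this time with the triple-zeta basis. Its single point places the saddle point at a 19.3 kcal/mol barrier above the separated molecules, in electronic energy at ωB97M-V/def2-TZVP//B3LYP-D3(BJ)/def2-SVP in the gas phase. The shift reads like the others: with B3LYP-D3(BJ)/def2-SVP as the reference, ωB97M-V/def2-TZVP//B3LYP-D3(BJ)/def2-SVP gives a barrier, counted from the separated molecules, that is 1.9 kcal/mol higher, in electronic energy in the gas phase. Last, the two sides of the step are separated by a reaction energy that comes to -14.6 kcal/mol between the separate, relaxed molecules of the two sides, in electronic energy at ωB97M-V/def2-TZVP//B3LYP-D3(BJ)/def2-SVP in the gas phase.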